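`C[C:4](=[O:5])[SiH2:2]c1ccc(C#N)cc1`

Si2-O5 has to be made and Si2-C4 has to be broken in `C[C:4](=[O:5])[SiH2:2]c1ccc(C#N)cc1>>C[C:4][O:5][SiH2:2]c1ccc(C#N)cc1`, and C4-O5 drops to a single bond. As drawn, from left to right, this step is a 1,2-shift of silicon from carbon to oxygen in an acylsilane.

The reactant is built from three parts. An acetyl unit supplies C4, which carries a methyl group, is double-bonded to O5 and is singly bonded to Si2. Si2 is a four-coordinate silicon atom: it bears two hydrogens, C4 and one carbon of a six-membered benzene ring. That ring carries a cyano group para to silicon. In the reactant O5 is terminal, with C4 as its one neighbour. Si2 and O5 are unbonded as drawn and stand one atom apart, each attached to C4, so the silicon atom has to pass from one end of C4-O5 to the other. The methyl group, the two hydrogens on Si2 and the cyanophenyl group are present on both sides of the reaction with their own bonds unchanged. Neither molecule carries a formal charge, and no atom enters or leaves, so the two structures are isomers. In the product the new Si2-O5 bond makes O5 a bridge between C4 and Si2. C4 now bears the methyl group and O5 alone, two neighbours and no hydrogen, and is drawn as a divalent carbene carbon. Si2 bears its two hydrogens, the ring and O5.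

Both barriers are electronic energies in the gas phase, counted from the reactant at its lowest located minimum, on geometries from B3LYP-D3(BJ)/def2-SVP. At B3LYP-D3(BJ)/def2-SVP this step's barrier is 34.8 kcal/mol, at B3LYP-D3(BJ)/def2-TZVP 31.0 kcal/mol: a move by -3.8 kcal/mol. The 41 steps of its class computed alike show -3.6 kcal/mol in the median for that change, eight of ten between -3.9 kcal/mol and -3.2 kcal/mol: this step lies inside that span. For a next step of this class computed alike: add the class's median to the barrier at B3LYP-D3(BJ)/def2-SVP and allow for 0.4 kcal/mol: in eight of ten or more of these steps the sum lay that near the barrier at B3LYP-D3(BJ)/def2-TZVP. For this step the sum is 31.2 kcal/mol and the barrier at B3LYP-D3(BJ)/def2-TZVP 31.0 kcal/mol: 0.2 kcal/mol apart, within the allowance; taken as it is, the barrier at B3LYP-D3(BJ)/def2-SVP misses that at B3LYP-D3(BJ)/def2-TZVP by 3.8 kcal/mol; this step is one of the 41 steps counted.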